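In the step `C[C:8]1=[N+:6]([O-:9])CCC1.FC(F)(F)[N:5]=[CH2:1]>>C[C@@:8]12CCC[N:6]1[O:9][N:5](C(F)(F)F)[CH2:1]2`, a methyl group sits on C8, and C8 is double-bonded to N6, which carries O9. N6 bears the formal positive charge and O9 the formal negative one, and three methylene groups close the ring that holds C8 and N6. In the right-hand partner the trifluoromethyl group sits on N5, and C1, double-bonded to N5, is a methylene end. Two bonds form, C8-C1 and O9-N5. C8-N6 drops to a single bond, and C1-N5 drops to a single bond. In the product, a new ring runs through C8, N6, O9, N5 and C1, and C8 and N6 are shared by the two rings. The methyl group stays on C8 and the trifluoromethyl group stays on N5.

As drawn, from left to right, this step is a 1,3-dipolar cycloaddition of a nitrone to an imine. This way round is computed here as a rival to the other one; whether partners of these two kinds take it in an experiment is not said here.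

Timing and energy lie beyond what the drawing gives, and for these the path has to be followed. What follows is electronic energy at B3LYP-D3(BJ)/def2-SVP in the gas phase wherever nothing else is named, with each barrier counted from the complex of the two partners. In the same way, the charges are IAO charges and the bond orders are of Wiberg's kind, in the IAO basis.

The pairs of atoms to watch are C8 with C1 and O9 with N5: at 26% of the stretch of the path in which the bonds change the electronic energy at B3LYP-D3(BJ)/def2-SVP in the gas phase is 19.5 kcal/mol above the complex of the two partners, with C8-C1 at 2.22 Å (bond order 0.23), O9-N5 at 2.38 Å (0.12). The transition state computed here has the exo shape. Where does the transition state lie? The transition state lies at 53% of the stretch of the path in which the bonds change. How high does it stand? The climb comes out as a barrier of 25.8 kcal/mol in electronic energy above the complex of the two partners at B3LYP-D3(BJ)/def2-SVP in the gas phase. Beside it stands a barrier of 28.8 kcal/mol in electronic energy above the complex of the two partners at ωB97M-V/def2-TZVP//B3LYP-D3(BJ)/def2-SVP in the gas phase.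

Which of the two new bonds has come further at that saddle point? At the transition state, C8-C1 is further along than O9-N5. And how far have the bond changes come there? Judged by how far the bond changes have come at the transition state, 49% on average (under 40% early, over 60% late), the transition state is central; the per cent of the stretch says where it lies on the way, which is another measure. Do C8-C1 and O9-N5 change together or one after the other? Along the path O9-N5 lags behind C8-C1. In the calculation, C8-C1 reaches half of its change at 44% of the stretch of the path in which the bonds change, while O9-N5 reaches half of its change at 68% of that stretch. Along the path the bonds change in one stage.

Past the transition state, attention stays on C8-C1 and O9-N5: at 75% of the stretch of the path in which the bonds change the electronic energy at B3LYP-D3(BJ)/def2-SVP in the gas phase is 24.4 kcal/mol above the complex of the two partners, with C8-C1 at 1.65 Å (bond order 0.83), O9-N5 at 1.92 Å (0.51). At 75% of that stretch the path is not yet at its end: the energy there lies 3.1 kcal/mol above the minimum at the product end of the path. The calculation finds a reaction energy in electronic energy between the minima at the two ends of the path at B3LYP-D3(BJ)/def2-SVP in the gas phase that comes to 21.3 kcal/mol.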